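A: In `C[C:10]([CH3:4])=[C:7](C)[CH-:9][N+:2]#[C:6]C1OCCO1>>C[C:10](=[CH2:4])/[C:7](C)=[CH:9]\[N:2]=[CH:6]\C1OCCO1`, H4-C6 forms and H4-C4 breaks.

A: As drawn, from left to right, this step is a [1,6] shift of hydrogen from a methyl group, cis to the dipole on the far carbon of the vinyl group, to the nitrile carbon of a C-vinyl nitrile ylide, giving a 2-azatriene.

B: Which other bonds change in the drawing?

A: C4-C10 rises to a double bond, C10-C7 drops to a single bond, C7-C9 rises to a double bond, and N2-C6 drops from a triple to a double bond.

B: What sits on or next to the reacting atoms?

A: C4 is a methyl group on C10, and C10 carries a second methyl group. C7 carries a methyl group as well. The drawn charges stand on C9, negative, and N2, positive. C6 bears a ring. That ring is five-membered and holds two oxygen atoms.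

B: Then the open questions are these. Where does H4 stand at the transition state? How far has each of its two bonds come? Does charge shift on the atoms involved? How high is the climb, and where does the step end?

A: Take the geometry. The reactant has H4-C4 at 1.11 Å at the reactant end of the path, and the product has H4-C6 at 1.11 Å at the product end of the path.

B: And between those two ends, where does the calculation place H4?

A: H4-C4 at the transition state, 1.30 Å, is shorter than H4-C6, 1.41 Å.

B: How far has each bond come in bond order?

A: By bond order is meant the Wiberg bond order in the IAO basis, by charge the IAO charge, at B3LYP-D3(BJ)/def2-SVP. The optimised saddle point has H4-C4 with a bond order of 0.53 at the transition state, beside H4-C6 with a bond order of 0.39. H4-C4 has covered 43% of the way to its product bond order, and H4-C6 has covered 42% of the way to its product bond order. H4-C4 and H4-C6 are about equally far along at the transition state.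

B: What about the chain of atoms from C4 to N2 at that point?

A: The transition state has C4-C10 with a bond order of 1.24 at the transition state and C10-C7 with a bond order of 1.48. Next to them stand C7-C9 with a bond order of 1.28 and C9-N2 with a bond order of 1.43.

B: Where does that put the saddle point between reactant and product, and how many stages does the path have?

A: The saddle point is central, and the path has a single stage.

B: Does H4 carry a different charge on its way across?

A: H4 has 0.13 e on H4 at the reactant end of the path, then 0.14 e on H4 at the transition state. The receiving carbon has -0.09 e on C6 at the reactant end of the path, then -0.02 e on C6 at the transition state.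

B: Now the energies. How high is the climb?

A: Here the level is ωB97M-V/def2-TZVP//B3LYP-D3(BJ)/def2-SVP in the gas phase, energies are told in electronic energy and a barrier is measured from the minimum at the reactant end of the path, save where something else is named. The calculation gives a 13.5 kcal/mol barrier above the minimum at the reactant end of the path, in electronic energy at ωB97M-V/def2-TZVP//B3LYP-D3(BJ)/def2-SVP in the gas phase.

B: And where does the step end?

A: The step closes with a -24.5 kcal/mol reaction energy between the minima at the two ends of the path, in electronic energy at ωB97M-V/def2-TZVP//B3LYP-D3(BJ)/def2-SVP in the gas phase.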